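A forecaster working blind had the drawn structures, the bonds that change, the level and the medium before it, and no computed number at all. The step in question is `CC(=O)c1ccc([CH:3]=[CH2:8])cc1.FC(F)(F)[C:5](=[O:10])[O:6][OH:4]>>CC(=O)c1ccc([C@H:3]2[CH2:8][O:4]2)cc1.FC(F)(F)[C:5]([OH:10])=[O:6]`. As drawn, from left to right, this step is an epoxidation of an alkene by a peracid (the Prilezhaev reaction). Partner A is `[CH2:8]=[CH:3]c1ccc(C(C)=O)cc1`, which bears C3 and C8, and partner B is `[O:10]=[C:5]([O:6][OH:4])C(F)(F)F`, which bears O4, C5, O6, H4 and O10. The drawing can be read atom by atom. The vinyl group stands para to the acetyl group on the benzene ring, with C3 attached to the ring and C8 as the terminal methylene end. O4 carries H4 and is joined to O6, and O6 is joined to C5, which also carries O10 and the trifluoromethyl group. In the products O4 bridges C3 and C8, the former H4 stands on O10, and O6 remains on C5. Three bonds form, namely C8-O4, C3-O4 and H4-O10, and two break, namely O4-H4 and O4-O6.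

The forecaster reasoned that the trifluoromethyl group should make the peracid strongly electrophilic and should weaken the peroxide bond, which would lower the barrier. It reasoned that the para acetyl group should make this styrene a somewhat poorer nucleophile. The forecaster judged that these two effects would roughly balance in the height of the barrier. Electrophilic attack was expected to bring O4 closer to C8, so that positive charge would sit on the benzylic carbon C3 beside the ring. The O4-H4 bond should stretch only slightly at the transition state, since the forecaster expected the proton transfer to lag behind the oxygen transfer. The forecaster concluded that the transition state should lie on the early side. It reasoned that the overall reaction would be strongly exothermic and that the forming bonds would still be long at that point. It also assumed that the peroxide bond would be only moderately stretched there.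

The level is ωB97M-V/def2-TZVP//B3LYP-D3(BJ)/def2-SVP in the gas phase, the energies are given in electronic energy and a barrier is counted from the complex of the two partners, unless something else is named. The climb to the saddle point comes first. Keeping the structures of the saddle point and of the minima on both sides as B3LYP-D3(BJ)/def2-SVP gave them, the barrier in electronic energy above the complex of the two partners in the gas phase is 18.2 kcal/mol at B3LYP-D3(BJ)/def2-SVP, 29.3 kcal/mol at M06-2X/def2-TZVP, 17.5 kcal/mol at PBE0-D3(BJ)/def2-TZVP, 23.2 kcal/mol at ωB97X-D/6-311+G(d,p) and 26.2 kcal/mol at ωB97M-V/def2-TZVP. The blind forecast of 11.0 kcal/mol for the barrier in electronic energy above the complex of the two partners at ωB97M-V/def2-TZVP//B3LYP-D3(BJ)/def2-SVP in the gas phase came out 15.2 kcal/mol too low. The path as a whole has a reaction energy that comes to -54.2 kcal/mol between the minima at the two ends of the path, in electronic energy at ωB97M-V/def2-TZVP//B3LYP-D3(BJ)/def2-SVP in the gas phase.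

The cost of reaching the saddle point can be divided between the partners. The electronic distortion energy of partner B at B3LYP-D3(BJ)/def2-SVP in the gas phase, 21.9 kcal/mol, is larger than that of partner A, 1.4 kcal/mol. Set against this distortion is an electronic interaction energy of -16.2 kcal/mol between the two distorted partners at the transition state at B3LYP-D3(BJ)/def2-SVP in the gas phase. Of the two frontier pairings, the gap from the HOMO of partner B to the LUMO of partner A at B3LYP-D3(BJ)/def2-SVP, 6.7 eV, is larger than the gap from the HOMO of partner A to the LUMO of partner B at B3LYP-D3(BJ)/def2-SVP, 4.9 eV. By bond order is meant the Wiberg bond order in the IAO basis, by charge the IAO charge, at B3LYP-D3(BJ)/def2-SVP. In the flow of charge, partner A has given up 0.31 e of charge at the transition state, and partner B has taken up 0.31 e of charge at the transition state.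

The geometry comes next. The optimised saddle point has a single imaginary frequency of 427i cm-1. Its new bond to the terminal carbon appears as C8-O4 measuring 2.01 Å at the transition state, against C8-O4 measuring 1.44 Å at the product end of the path. The blind forecast of 2.00 Å for C8-O4 at the transition state came out 0.01 Å too short, which counts as a hit. C8-O4 at the transition state, 2.01 Å, is shorter than C3-O4 at the benzylic carbon, 2.34 Å. The hydroxyl group of the peracid shows O4-H4 measuring 0.99 Å at the reactant end of the path and O4-H4 measuring 1.00 Å at the transition state. The forecast of 1.05 Å for O4-H4 came out 0.05 Å too long, which counts as a hit. The peroxide link shows O4-O6 measuring 1.43 Å at the reactant end of the path and O4-O6 measuring 1.79 Å at the transition state. On the receiving oxygen, the structure has H4-O10 measuring 1.76 Å, against H4-O10 measuring 1.00 Å at the product end of the path.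

What remains is the look of the transition state, taken bond by bond. O4-O6 has made 44% of its change in bond order at the transition state. Of the bonds to carbon, C8-O4 has made 36% of its change in bond order, and C3-O4 has made 19% of its change in bond order. For the hydrogen, H4-O10 has made 9% of its change in bond order, and O4-H4 has made 6% of its change in bond order. Along the path H4-O10 and O4-H4 change together. Along the path the bonds change in one stage. On average the several forming and breaking bonds stand at 23% of their change in bond order at the transition state. The blind forecast that the transition state would be early holds: this is an early transition state.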